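What barrier should I write down for this step, and what do I allow for on the next one of its kind?

Start with what sits on the reacting atoms in the drawing: `CC(C)(C)C[C:2](C)=[O+:6][BH3-:1]>>CC(C)(C)C[C@H:2](C)[O:6][BH2:1]`. As drawn, from left to right, this step is a hydride shift from boron to carbon in the Lewis adduct of a borane and a carbonyl compound.

Take the left side atom by atom. C2 is the carbonyl carbon, joined by a double bond to O6. Its two other groups are a methyl group and a methylene group, and that methylene is bonded in turn to a tert-butyl group. The carbonyl compound is therefore a ketone with two different carbon groups on C2. O6 carries a formal plus charge and is bonded to B1. B1 carries a formal minus charge and three hydrogens, and one of those hydrogens is named H1.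

Now read along the bonds: H1, B1, O6 and C2 make a chain, with H1 at one end and C2 at the other. Between the two ends stand boron and oxygen, still bonded to each other on the right side of the arrow.

Four named atoms take part. The B1-H1 bond breaks and the H1-C2 bond forms. C2-O6 drops to a single bond. B1-O6 is drawn as a single line on both sides of the arrow.

What is new in the product is the bond from C2 to H1. C2 now bears four different groups and is drawn as a stereocentre, B1 keeps two hydrogens, and the formal charges are gone.

On geometries from B3LYP-D3(BJ)/def2-SVP throughout: electronic energies in the gas phase, with barriers from the reactant at its lowest located minimum. From B3LYP/def2-SVP to B3LYP-D3(BJ)/def2-SVP this step's barrier goes from 17.6 kcal/mol to 17.1 kcal/mol: by -0.5 kcal/mol. The class's own record, 120 steps computed alike: a median move of -1.0 kcal/mol, eight of ten from -1.9 kcal/mol to -0.5 kcal/mol: this step lies at the upper edge of that span. What to allow for on a next step of this class computed alike: 0.9 kcal/mol around the barrier at B3LYP/def2-SVP with the class's median added, as in eight of ten or more of these steps. For this step too the sum came within the allowance: 16.6 kcal/mol, 0.5 kcal/mol from its barrier at B3LYP-D3(BJ)/def2-SVP; with nothing added the two barriers lie 0.5 kcal/mol apart; this step is one of the 120 steps counted.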